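`C[C:9](=[CH2:4])[CH-:2][N+:3]#[C:6]c1ccncc1`

How much of the new C6-C4 bond exists by the time this chain reaches its transition state?

We put the step on the board: `C[C:9](=[CH2:4])[CH-:2][N+:3]#[C:6]c1ccncc1>>C[C:9]1=[CH:2][N:3]=[C:6](c2ccncc2)[CH2:4]1`. The step drawn here, read from left to right, is a 1,5-electrocyclisation of a C-vinyl nitrile ylide.

Let us read the left side atom by atom. The methylene end, C4, is double-bonded to C9. C9 carries a methyl group and is joined to C2, a carbon with one hydrogen and the formal negative charge. C2 is joined to N3, which has the formal positive charge, and N3 is triple-bonded to C6. C6 carries a pyridine ring, and it is the other end of the chain.

The product on the right is a five-membered ring with no formal charges. One bond forms, C6-C4, and nothing breaks. C9-C4 drops to a single bond, and C2-C9 rises to a double bond. C6-N3 is drawn triple on the left and double on the right, while C2-N3 is drawn single on both sides.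

That leaves us with several questions. How close are C4 and C6 at the transition state? How far have the bonds of the chain moved by then? Does charge pass between the two ends? And how high is the climb?

Start with the distance. The optimised structure has C6-C4 at 2.46 Å at the transition state, and for comparison we write down C6-C4 at 1.51 Å at the product end of the path.

Next we need a common language for bonds and atoms: charges are IAO charges and bond orders are Wiberg bond orders in the IAO basis, at B3LYP-D3(BJ)/def2-SVP. C6-C4 stands at 25% of its change in bond order at the transition state, and the calculation has C6-C4 with a bond order of 0.30. Along the carbon chain we find C9-C4 with a bond order of 1.56 and C2-C9 with a bond order of 1.29. Around the nitrogen we find C6-N3 with a bond order of 1.87 and C2-N3 with a bond order of 1.42. So where between the two ends of the path does this structure lie? The transition state is early. Do the bonds move in one go, or in separate phases? Along the path the bonds change in one stage.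

Now the charges at the two ends of the chain. For C6 we set a charge of 0.01 e on C6 at the reactant end of the path beside a charge of 0.04 e on C6 at the transition state. For its partner we set a charge of -0.32 e on C4 at the reactant end of the path beside a charge of -0.34 e on C4 at the transition state.

We turn to the energies. The setting, unless another is named: free energy (low modes after Grimme, 1 atm), ωB97M-V/def2-TZVP//B3LYP-D3(BJ)/def2-SVP, the gas phase, with a barrier measured from the minimum at the reactant end of the path. How high is the climb? The calculation gives a 9.8 kcal/mol barrier above the minimum at the reactant end of the path, in free energy (low modes after Grimme, 1 atm) at ωB97M-V/def2-TZVP//B3LYP-D3(BJ)/def2-SVP in the gas phase. And where does the step end? For the full path from chain to ring we have a reaction energy that comes to -49.3 kcal/mol between the minima at the two ends of the path, in free energy (low modes after Grimme, 1 atm) at ωB97M-V/def2-TZVP//B3LYP-D3(BJ)/def2-SVP in the gas phase.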